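Here, class, is the drawing that set the forecaster thinking: `COC(=O)[C@H]1[C@H](C(F)(F)F)[C@H:8]2[N:3]=[N:7][C@@H:5]1[CH:4]=[N:1]2>>COC(=O)[C@H]1[C@H](C(F)(F)F)[CH:8]=[N:1][CH:4]=[CH:5]1.[N:7]#[N:3]`. The forecaster thought of a very stable small molecule waiting to leave a bridged framework.

As drawn, from left to right, this step is a retro-Diels-Alder loss of dinitrogen from the bicyclic adduct of an azine and an alkene.

Now read the left side with me; you need no computer for this part. You see a bicycle built on a six-membered ring, and that ring carries the ester group and the trifluoromethyl group on neighbouring carbons. Which atoms form the bridge? N3 and N7, joined by a double bond, span C8 and C5. C8 also holds N1, and N1 is double-bonded to C4, which is joined to C5. Now go to the right side. What has to go? C5-N7 and N3-C8 break, so the pair N3 and N7 leaves as dinitrogen, with a triple bond between them. What stays behind? The ring stays, and its bonds shift: C8-N1 rises to a double bond, C5-C4 rises to a double bond, and N1-C4 drops to a single bond.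

So what would you do with that, seeing only the drawing? The forecaster reasoned that the loss of so stable a molecule should make the step strongly exothermic. It thought the conjugation gained in the product should make the barrier easier still. The forecaster guessed a definite figure for that barrier, and it guessed a length for each breaking bond. The forecaster judged that such a large driving force should place the transition state early on the path. It expected both breaking bonds to be stretched only moderately past their resting length.

Now let us turn to the calculation. What sits at the top of the path? The optimised structure there has a single imaginary frequency of 502i cm-1, and the path runs in one stage.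

Take the two breaking bonds in turn. You meet C5-N7 at 1.51 Å at the reactant end of the path, and beside it N3-C8 at 1.51 Å. Now climb to the saddle point. Here stands C5-N7 at 1.85 Å at the transition state; the forecast of 2.08 Å for C5-N7 came out 0.23 Å too long. Its partner comes with N3-C8 at 1.79 Å. The forecast of 2.18 Å for N3-C8 came out 0.39 Å too long. Set side by side, C5-N7 at the transition state, 1.85 Å, is longer than N3-C8, 1.79 Å. And the motion across the saddle point? Of the stretching of the two breaking bonds in the imaginary mode, C5-N7 makes up 57%.

How far have the bonds come by this point? Bond orders are Wiberg bond orders in the IAO basis and charges are IAO charges, at B3LYP-D3(BJ)/def2-SVP. The two breaking bonds carry a bond order of 0.56 for C5-N7 at the transition state and a bond order of 0.60 for N3-C8. Inside the ring you read a bond order of 1.25 for C5-C4, a bond order of 1.27 for C8-N1 and a bond order of 1.58 for N1-C4. The departing nitrogens share a bond order of 2.34 for N7-N3. Turned into progress, C5-N7 has made 39% of its change in bond order, and N3-C8 has made 36% of its change in bond order. How do the two compare? C5-N7 and N3-C8 are about equally far along at the transition state, with a synchronicity of 0.95 at the transition state. On average the two breaking bonds stand at 38% of their change in bond order at the transition state. The blind forecast that the transition state would be early holds: the transition state is early.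

What about charge on the four atoms of the breaking bonds? The carbons open with -0.08 e on C5 at the reactant end of the path and 0.04 e on C8. Then you read -0.10 e on C5 at the transition state and 0.04 e on C8. The nitrogens open with -0.10 e on N7 at the reactant end of the path and -0.10 e on N3. Then they show -0.06 e on N7 at the transition state and -0.06 e on N3.

One question remains: how high is the climb? Here the level is ωB97M-V/def2-TZVP//B3LYP-D3(BJ)/def2-SVP in the gas phase, energies are told in electronic energy and a barrier is measured from the reactant at its lowest located minimum, save where something else is named. The whole step comes with a reaction energy of -34.5 kcal/mol in electronic energy between the separate, relaxed molecules of the two sides at ωB97M-V/def2-TZVP//B3LYP-D3(BJ)/def2-SVP in the gas phase. Now the barrier itself. Level after level on the same structures (the saddle point and the minima on both sides, from B3LYP-D3(BJ)/def2-SVP), the barrier in electronic energy above the reactant at its lowest located minimum in the gas phase reads 7.0 kcal/mol at B3LYP-D3(BJ)/def2-SVP, 5.6 kcal/mol at B3LYP-D3(BJ)/def2-TZVP, 10.5 kcal/mol at PBE0-D3(BJ)/def2-SVP, 10.5 kcal/mol at ωB97X-D/6-311+G(d,p) and 10.1 kcal/mol at ωB97M-V/def2-TZVP. The blind forecast of 21.0 kcal/mol for the barrier in electronic energy above the reactant at its lowest located minimum at ωB97M-V/def2-TZVP//B3LYP-D3(BJ)/def2-SVP in the gas phase came out 10.9 kcal/mol too high.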